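`C=[CH:6][CH:11](O)[CH:2](N)[NH:14]C>>N/[CH:2]=[CH:11]/O.C=[CH:6][NH:14]C` is the first reaction. In it N14-C6 forms, C11-C6 breaks and C2-N14 breaks. `C[CH2:9][CH2:3][CH2:4][C:5]#[N:10]>>C[CH:9]=[CH2:3].[NH:10]=[C:5]=[CH2:4]` is the second reaction. In it N10-H9 forms, C9-H9 breaks and C3-C4 breaks. Each reaction has one bond that forms and two that break.

The reactant of the first reaction, `C=[CH:6][CH:11](O)[CH:2](N)[NH:14]C`, is an open chain that bears four groups. A vinyl group ends at C6, and C6 is bonded to C11, the carbon that carries the hydroxyl group. C11 is bonded to C2, and C2 carries two nitrogen atoms: that of a primary amino group and N14, the nitrogen of a methylamino group. The vinyl group on C11 and the methylamino group on C2 stand on neighbouring carbons. In the reaction these two groups leave the chain and join each other: N14 gives up C2 and takes C6, while C6 gives up C11. C2-C11 rises to a double bond. The atoms C6, C11, C2 and N14 are the reacting atoms, and they form a ring of four. One product, `C=[CH:6][NH:14]C`, is the vinyl group bonded to the methylamino nitrogen. The other, `N/[CH:2]=[CH:11]/O`, is a two-carbon alkene with the amino group on C2 and the hydroxyl group on C11. New at the end are the carbon-nitrogen bond of the vinyl amine and the double bond of the two-carbon alkene. Twelve bonds to hydrogen can be counted in the reactant: three in the vinyl group, one each on C11, C2, N14 and the hydroxyl oxygen, two in the amino group and three in the methyl group. Each of these hydrogens is drawn on the same atom in the products.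

The reactant of the second reaction, `C[CH2:9][CH2:3][CH2:4][C:5]#[N:10]`, is a straight-chain nitrile of five carbons. Read from the methyl end, the chain runs through C9, the methylene carbon that holds H9, then through the methylene carbons C3 and C4, and ends in the cyano carbon C5 with its nitrogen N10. H9 passes from C9 to N10, and the chain parts between C3 and C4. C9-C3 rises to a double bond, C4-C5 rises to a double bond, and C5-N10 drops from a triple to a double bond. The reacting atoms C9, H9, N10, C5, C4 and C3 form a ring of six. The product `C[CH:9]=[CH2:3]`, propene, keeps the methyl group, C9 and C3. The product `[NH:10]=[C:5]=[CH2:4]` has C4, C5 and N10 joined by two cumulated double bonds, with the former H9 on N10. New at the end are a nitrogen-hydrogen bond and the double bond of propene. Nine bonds to hydrogen can be counted in the reactant: three in the methyl group and two each on C9, C3 and C4. Eight of these hydrogens are drawn on the same carbon in the products; the ninth bond, C9-H9, breaks.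

The two reactions are alike in several points of the drawings. Each starts from one open-chain molecule, each cuts a carbon-carbon single bond of the chain, each ends in two fragments, and each leaves a new carbon-carbon double bond where a single bond stood. In each the reacting atoms close a ring, and in each the new bond goes to a nitrogen atom. They differ in the size of the ring, four atoms against six; in the atom that the nitrogen takes up, a vinyl carbon against a hydrogen; in the other bond that breaks, carbon-nitrogen against carbon-hydrogen; and in the groups on the chain, hydroxyl, amino, methylamino and vinyl against a cyano group on a plain alkyl chain. Read off the two drawings, in the second reaction a hydrogen is among the atoms whose bonds form or break, in the first reaction none is; both start from one molecule and end as more than one.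

Each barrier is counted from the minimum at the reactant end of the path; all stand at ωB97M-V/def2-TZVP on geometries from B3LYP-D3(BJ)/def2-SVP in the gas phase. Temperature 298.15 K; zero-point and thermal terms from a frequency calculation at B3LYP-D3(BJ)/def2-SVP. The first reaction's barrier in kcal/mol: electronic energy 77.2; with zero-point energy 74.3; enthalpy 74.0; free energy (harmonic, 1 atm) 75.1; free energy (low modes after Grimme, 1 M) 74.8. For the second reaction, in kcal/mol: 72.6 in electronic energy, 67.0 with zero-point energy, 67.0 as an enthalpy, 67.5 as a free energy (harmonic, 1 atm), 67.2 as a free energy (low modes after Grimme, 1 M). Moving the standard state from 1 atm to 1 M leaves both free-energy barriers as they are: in each reaction one species goes in and one saddle point comes out. The low modes' treatment after Grimme moves the first reaction's barrier by about -0.4 and the second's by about -0.3 kcal/mol in the last step, apart from the standard state.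

For the nitrile that hands a hydrogen to its nitrogen and the amino alcohol that hands a vinyl carbon to its methylamino nitrogen, zero-point energy shifts the second reaction's barrier by -5.6 and the first reaction's by -2.9 kcal/mol; 2.7 kcal/mol lies between the two steps, and the lower one is the second reaction's. Beside the bonds to hydrogen counted off the drawings, above 2,500 cm-1 the first reaction has twelve modes in the reactant and twelve at the saddle point, the second nine and eight; in both the first count equals the number of bonds to hydrogen atoms. Across the group exchange and the hydrogen transfer in turn, the calculation finds that of the two zero-point steps the modes above 2,500 cm-1 give -0.1 in the first reaction and -3.7 kcal/mol in the second, 3.6 kcal/mol apart, the lower in the second reaction; all other modes together give -2.8 in the first and -1.9 kcal/mol in the second. In the pair of amino alcohol and nitrile, as in 78 of 100 pairs of this kind, the reaction with a hydrogen among the atoms whose bonds form or break has the lower zero-point step. The modes above 2,500 cm-1 are the stretches of the bonds to hydrogen; in the second reaction the hydrogen whose bond breaks has no such stretch at the saddle point, and that stretch's zero-point energy comes off the barrier. For the amino alcohol with its ring of four reacting atoms, -2.9 kcal/mol is the first reaction's zero-point step; the 2,894 reactions from one molecule with no hydrogen among the atoms whose bonds form or break, whose changing bonds close a ring of four, have a median of -1.9, with the first tenth at -3.3 and the last at -0.8 kcal/mol: it lies between the two tenths. Turning to the nitrile, whose hydrogen goes from carbon to nitrogen, -5.6 kcal/mol is the second reaction's zero-point step; the 624 reactions from one molecule, where a hydrogen goes from carbon to nitrogen, have a median of -3.9, with the first tenth at -4.9 and the last at -3.1 kcal/mol: it lies below the first. Computed for amino alcohol and nitrile side by side, the first reaction's barrier is the higher in both: by 4.6 kcal/mol in electronic energy and by 7.6 kcal/mol in free energy (low modes after Grimme, 1 M), a gap wider by 3.0 kcal/mol.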